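The dipole `[CH:6]#[N+:2][NH-:8]` carries only hydrogen on its two ends, the carbon C6 and the negatively charged nitrogen N8, with the positively charged N2 between them. The alkene `CCOC(=O)/[CH:5]=[CH:1]/C` bears an ethyl ester group on C5 and a methyl group on C1. In the product `CCOC(=O)[C@@H:5]1[CH:6]=[N:2][NH:8][C@H:1]1C` the bonds C6-C5 and N8-C1 are new bonds, and a five-membered ring with an N-H bond at N8 results. The reacting atoms form a ring of five atoms at the transition state, and the ester carbonyl group is s-cis to the reacting C5-C1 double bond.

The forecaster reasoned that an unsubstituted dipole of this kind is very high in energy and should add quickly to ordinary alkenes. The forecaster thought that the ester group pulls electrons out of the alkene and would help the attack of the dipole. The methyl group on C1 was expected to hamper the approach of N8. The forecaster judged that joining the dipole carbon to the ester-bearing carbon is the electronically poorer pairing, so it expected a barrier above that of a bare alkene. For the reaction energy the forecaster argued that two sigma bonds replace two pi bonds and that the dipole sheds its high energy. It reasoned that the lost conjugation of alkene and ester would take a little back.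

As a convention for the energies, what follows is electronic energy at ωB97M-V/def2-TZVP on geometries from B3LYP-D3(BJ)/def2-SVP in the gas phase wherever nothing else is named, with each barrier counted from the separated molecules. For this saddle point the calculation finds a 4.9 kcal/mol barrier in electronic energy above the separated molecules at ωB97M-V/def2-TZVP//B3LYP-D3(BJ)/def2-SVP in the gas phase. On the height of the climb, the blind forecast of 9.0 kcal/mol for the barrier in electronic energy above the separated molecules at ωB97M-V/def2-TZVP//B3LYP-D3(BJ)/def2-SVP in the gas phase lies 4.1 kcal/mol over the calculated value. The product side lies at a reaction energy of -65.9 kcal/mol in electronic energy between the separate, relaxed molecules of the two sides at ωB97M-V/def2-TZVP//B3LYP-D3(BJ)/def2-SVP in the gas phase. The blind forecast of -52.0 kcal/mol for the reaction energy in electronic energy between the separate, relaxed molecules of the two sides at ωB97M-V/def2-TZVP//B3LYP-D3(BJ)/def2-SVP in the gas phase lies 13.9 kcal/mol over the calculated value.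

The same saddle point can be referred to another starting point. The two partners form a complex on their way to the transition state, and from there the computed value is an 11.6 kcal/mol barrier in electronic energy above the complex of the two partners at ωB97M-V/def2-TZVP//B3LYP-D3(BJ)/def2-SVP in the gas phase. At the level of the geometries, counted from the complex of the two partners the barrier in electronic energy at B3LYP-D3(BJ)/def2-SVP in the gas phase is 9.5 kcal/mol higher than counted from the separated molecules. One caution: in a basis of this size each partner borrows the other's basis functions once the two are close, which lowers the complex and the transition state by a few kcal/mol against the separated molecules (basis-set superposition).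

The level of theory is the remaining setting to vary, with the geometries kept as they are. Side by side, on the geometries optimised at B3LYP-D3(BJ)/def2-SVP, the saddle point's and those of the minima on both sides, the barrier in electronic energy above the separated molecules in the gas phase comes to 1.8 kcal/mol at B3LYP-D3(BJ)/def2-SVP, 1.1 kcal/mol at B3LYP-D3(BJ)/6-31G(d), 1.1 kcal/mol at PBE0-D3(BJ)/def2-SVP, 5.2 kcal/mol at ωB97X-D/6-311+G(d,p) and 4.9 kcal/mol at ωB97M-V/def2-TZVP. Against the geometry's own level, going from B3LYP-D3(BJ)/def2-SVP to B3LYP-D3(BJ)/6-31G(d)//B3LYP-D3(BJ)/def2-SVP, in electronic energy in the gas phase, moves the barrier, counted from the separated molecules, by 0.7 kcal/mol, which counts as about the same. With the other functional in the same basis, going from B3LYP-D3(BJ)/def2-SVP to PBE0-D3(BJ)/def2-SVP//B3LYP-D3(BJ)/def2-SVP, in electronic energy in the gas phase, moves the barrier, counted from the separated molecules, by 0.7 kcal/mol, which counts as about the same. Finally, going from B3LYP-D3(BJ)/def2-SVP to ωB97X-D/6-311+G(d,p)//B3LYP-D3(BJ)/def2-SVP, in electronic energy in the gas phase, raises the barrier, counted from the separated molecules, by 3.3 kcal/mol.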